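We begin at the reactant end of the path, with the left side of this drawing in front of us: `CCC(=O)/[CH:5]=[CH:6]/[CH2:3][Si:1](F)(F)F>>CCC(=O)[C@H:5]([CH:6]=[CH2:3])[Si:1](F)(F)F`. Let us read the left side atom by atom. Si1 carries three fluorines and is bonded to the methylene carbon C3. C3 is bonded to C6, C6 is joined by a double bond to C5, and C5 bears a carbonyl group with an ethyl group on its other side.

Now we read the right side. Si1, with its three fluorines, is bonded to C5. C5 also carries the carbonyl carbon, C6 and one hydrogen, and C3 has become a terminal methylene carbon, joined by a double bond to C6.

As drawn, from left to right, this step is a 1,3-silyl shift of an allylsilane.

At silicon, one bond forms and one breaks: Si1-C5 forms and Si1-C3 breaks. In the drawing, C3-C6 rises to a double bond and C6-C5 drops to a single bond. The transition state in the calculation is s-cis: the oxygen of the carbonyl group on C5 stands on the same side of its bond to C5 as the double bond C6-C5.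

What stays open for us is the height of the climb and the place of the transition state on the path, and we will put each question when we get there. We fix our terms now. The level is B3LYP-D3(BJ)/def2-SVP in the gas phase, the energies are given in electronic energy and a barrier is counted from the minimum at the reactant end of the path, unless something else is named. Bond orders are Wiberg bond orders in the IAO basis.

On the way up, we watch Si1 with its two carbons, C3 and C5. 24% of the way along the stretch of the path in which the bonds change, the electronic energy at B3LYP-D3(BJ)/def2-SVP in the gas phase lies 32.0 kcal/mol above the minimum at the reactant end of the path; Si1-C5 measures 2.52 Å (bond order 0.12), Si1-C3 measures 1.94 Å (0.65).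

Where does the transition state lie? The transition state comes at 51% of the stretch of the path in which the bonds change.

How high does it stand? The calculation finds a barrier that comes to 41.6 kcal/mol in electronic energy above the minimum at the reactant end of the path at B3LYP-D3(BJ)/def2-SVP in the gas phase. Beside it stands a barrier that comes to 42.0 kcal/mol in electronic energy above the minimum at the reactant end of the path at ωB97M-V/def2-TZVP//B3LYP-D3(BJ)/def2-SVP in the gas phase.

And how far have the two bonds at silicon moved at that point? The two forming and breaking bonds have made 49% of their change in bond order at the transition state, on average: by that measure (under 40% early, over 60% late) it is central; where it lies on the way, in per cent of the stretch, is another measure. The path has a single stage.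

On the other side of the saddle point, we keep our eyes on Si1, C5 and C3. 75% of the way along the stretch of the path in which the bonds change, the electronic energy at B3LYP-D3(BJ)/def2-SVP in the gas phase lies 33.7 kcal/mol above the minimum at the reactant end of the path; Si1-C5 measures 1.97 Å (bond order 0.59), Si1-C3 measures 2.46 Å (0.15). The point at 75% of that stretch is not the path's end: its energy stands 30.2 kcal/mol above the minimum at the product end of the path. The calculation gives the step a 3.5 kcal/mol reaction energy in electronic energy between the minima at the two ends of the path at B3LYP-D3(BJ)/def2-SVP in the gas phase.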